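`CCOC(=O)c1cc[c:6]([N:4]=[N+:3]=[N-:1])[n:5]c1`

Which bonds change in this step, between which labelled atoms, and what stands at those atoms?

On the pyridine ring of the reactant, an azido group sits on C6, next to the ring nitrogen N5, and an ethyl ester group sits on the ring carbon para to C6: `CCOC(=O)c1cc[c:6]([N:4]=[N+:3]=[N-:1])[n:5]c1>>CCOC(=O)c1cc[c:6]2[n:4][n:3][n:1][n:5]2c1`. The step drawn here, read from left to right, is an azide-tetrazole ring closure.

The azido group is a chain of three nitrogens: N4 is bonded to C6, N3 carries the formal positive charge, and the terminal N1 carries the formal negative charge. N5 is bonded to C6 and to a ring carbon that bears hydrogen, and it carries no substituent. N5-N1 forms as the one new bond, joining the end of the chain to the ring nitrogen. C6-N4, a single bond in the reactant, gains double-bond character in the product, and N4-N3 and N3-N1, both drawn as double bonds in the reactant, become aromatic ring bonds. The product carries no formal charges as drawn. N5 is bonded to three atoms in the product: C6, N1 and that ring carbon. C6, N4, N3, N1 and N5 make up a five-membered ring of four nitrogens and one carbon, and this ring shares C6 and N5 with the six-membered ring.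

Barriers are heights above the reactant at its lowest located minimum; no structure was relaxed in a solvent model: each such model acts on the gas-phase geometries as they are; one level serves throughout, B3LYP-D3(BJ)/def2-SVP, and the energies are electronic. This step's barrier is 20.5 kcal/mol in the gas phase and 19.6 kcal/mol in a conductor-like polarizable continuum model of acetonitrile; that makes a shift of -0.9 kcal/mol. Taking the 414 counted steps of the class together, the barrier shifts by a median of -1.2 kcal/mol, in eight of ten steps by -1.8 kcal/mol to -0.5 kcal/mol; this step belongs to those counted and lies within that span. With a further step of the class in view, take 1.2 kcal/mol off the value in the gas phase, and the result estimates that step's barrier in the conductor-like model of acetonitrile, in most cases within 0.7 kcal/mol, the span's greatest distance from the median; that margin is on the change of medium alone; the margin of this class is larger than half of its median shift (0.7 kcal/mol against 1.2 kcal/mol): in eight of ten counted steps the barrier shifts the same way, by -1.8 kcal/mol at one end and -0.5 kcal/mol at the other. Taking this step as the case, 20.5 kcal/mol less 1.2 kcal/mol is 19.3 kcal/mol; in the conductor-like model of acetonitrile the calculation finds 19.6 kcal/mol, a distance of 0.3 kcal/mol, inside the margin; with nothing taken off the gap would be 0.9 kcal/mol.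

How often such an estimate holds was counted on some computed cases of the class; for further cases it may hold less often.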